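In the left-hand structure of `C[C@H]1[C@H](C=O)[C@@H:7]2[CH:5]=[CH:8][C@H:4]1[C:3](=O)[O:6]2>>O=[C:3]=[O:6].C[C@H]1[C@H](C=O)[CH:7]=[CH:5][CH:8]=[CH:4]1`, C4 and C7 are the two bridgeheads of a bicycle. Every ring of this bicycle as drawn has six atoms. C4 carries the carbonyl carbon C3, C7 carries the ring oxygen O6, and C3 and O6 are bonded to each other, which makes an ester bridge. A second bridge is the double bond C8-C5. The third bridge holds two saturated carbons: the one next to C4 bears a methyl group, and the one next to C7 bears a formyl group.

Which bonds have to change? C4-C3 and C7-O6 both break, and C3 leaves with O6 and its carbonyl oxygen as carbon dioxide. O6-C3 rises to a double bond. C4-C8 and C5-C7 each rise to a double bond, and C8-C5 drops to a single bond. What stays behind is a six-membered carbon ring with two double bonds, with the methyl and formyl groups on neighbouring carbons.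

The step drawn here, read from left to right, is a retro-Diels-Alder loss of carbon dioxide from the bicyclic adduct of a 2-pyrone and an alkene.

The saddle point of this step and the minima on both sides were optimised at B3LYP-D3(BJ)/def2-SVP; PBE0-D3(BJ)/def2-TZVP and ωB97X-D/def2-TZVP are single points on those geometries. How high is the barrier at each level? What does each level give for the reaction energy? And how far does each barrier stand from the value at the level of the geometries?

Start with the barrier. The setting, unless another is named: electronic energy, B3LYP-D3(BJ)/def2-SVP, the gas phase; a barrier is measured from the reactant at its lowest located minimum. Reaching the saddle point takes a 32.1 kcal/mol barrier in electronic energy above the reactant at its lowest located minimum at B3LYP-D3(BJ)/def2-SVP in the gas phase. The calculation continues with a 35.5 kcal/mol barrier in electronic energy above the reactant at its lowest located minimum at PBE0-D3(BJ)/def2-TZVP//B3LYP-D3(BJ)/def2-SVP in the gas phase. The remaining level brings a 37.2 kcal/mol barrier in electronic energy above the reactant at its lowest located minimum at ωB97X-D/def2-TZVP//B3LYP-D3(BJ)/def2-SVP in the gas phase.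

Now the reaction energy. The step as drawn carries a reaction energy in electronic energy between the separate, relaxed molecules of the two sides at B3LYP-D3(BJ)/def2-SVP in the gas phase that comes to -3.4 kcal/mol. The next entry for this step is a reaction energy in electronic energy between the separate, relaxed molecules of the two sides at PBE0-D3(BJ)/def2-TZVP//B3LYP-D3(BJ)/def2-SVP in the gas phase that comes to -0.7 kcal/mol. The remaining one is a reaction energy in electronic energy between the separate, relaxed molecules of the two sides at ωB97X-D/def2-TZVP//B3LYP-D3(BJ)/def2-SVP in the gas phase that comes to -5.8 kcal/mol.

That leaves the distance between the barriers. With B3LYP-D3(BJ)/def2-SVP as the reference, PBE0-D3(BJ)/def2-TZVP//B3LYP-D3(BJ)/def2-SVP gives a barrier, counted from the reactant at its lowest located minimum, that is 3.4 kcal/mol higher, in electronic energy in the gas phase. Taking the levels in the same sequence, with B3LYP-D3(BJ)/def2-SVP as the reference, ωB97X-D/def2-TZVP//B3LYP-D3(BJ)/def2-SVP gives a barrier, counted from the reactant at its lowest located minimum, that is 5.1 kcal/mol higher, in electronic energy in the gas phase.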